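`CC1(C)N[C@H:2]1[C:3]#[N:9]`

The forecaster thought at once of a shift of the aziridine carbon C2 along the cyano group. The drawn structures say as much. In `CC1(C)N[C@H:2]1[C:3]#[N:9]` the ring carbon C2 carries the cyano group through C3, and in `CC1(C)N[C@H:2]1[N+:9]#[C-:3]` the same carbon is joined to N9, with C3 as the terminal atom bearing a formal negative charge and N9 a formal positive one. C2-C3 breaks and C2-N9 forms; the triple bond of the migrating unit is drawn on both sides. The three reacting atoms close a ring of three at the saddle point.

The forecaster pictured C2 bridging the triple bond and bonded in part to both of its ends. It reasoned that the old carbon-carbon bond would have to be given up to a great extent while the new bond to nitrogen was still weak, and that the climb should therefore be costly. The forecaster held that C2 would carry positive character at the saddle point. It expected the lone pair of the neighbouring ring nitrogen to ease this, and it thought that the small ring would resist flattening at C2 and so cancel part of that help. The two methyl groups on the other ring carbon were expected to matter hardly at all. The forecaster reasoned that the isonitrile should lie above the nitrile in energy, and that the saddle point should therefore be shifted toward the product side. From this it expected the old bond to be stretched further than the new one still had to close.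

Geometry comes before energy. The path starts with C2-C3 measuring 1.44 Å at the reactant end of the path and it ends with C2-N9 measuring 1.40 Å at the product end of the path. Between them the calculation gives lengths of 1.81 Å for C2-N9 and 1.72 Å for C2-C3 at the transition state, and the saddle point has a single imaginary frequency of 384i cm-1. On the motion along that mode, of the stretching of the two forming and breaking bonds in the imaginary mode, C2-N9 makes up 75%. As to the course of the reaction, the path has a single stage.

How much bonding remains needs a convention: the charges are IAO charges and the bond orders are of Wiberg's kind, in the IAO basis, at B3LYP-D3(BJ)/def2-SVP. The calculation gives a C2-C3 bond order of 0.60 at the transition state and a C2-N9 bond order of 0.42. On average the two forming and breaking bonds stand at 42% of their change in bond order, and the calculation finds a synchronicity of 0.94 at the transition state. On the question of positive character at the migrating carbon, the calculation gives -0.08 e on C2 at the reactant end of the path and then 0.05 e on C2 at the transition state.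

For the energies a second convention applies: unless something else is named, an energy here is an electronic energy at ωB97M-V/def2-TZVP on geometries from B3LYP-D3(BJ)/def2-SVP in the gas phase, and a barrier is counted from the minimum at the reactant end of the path. The calculation gives a 58.0 kcal/mol barrier in electronic energy above the minimum at the reactant end of the path at ωB97M-V/def2-TZVP//B3LYP-D3(BJ)/def2-SVP in the gas phase. Across the whole step it gives a reaction energy of 19.7 kcal/mol in electronic energy between the minima at the two ends of the path at ωB97M-V/def2-TZVP//B3LYP-D3(BJ)/def2-SVP in the gas phase.

The guesses can now be taken one at a time. On the height of the climb, the blind forecast of 57.0 kcal/mol for the barrier in electronic energy above the minimum at the reactant end of the path at ωB97M-V/def2-TZVP//B3LYP-D3(BJ)/def2-SVP in the gas phase came out 1.0 kcal/mol too low, which counts as a hit. On the forming bond, the blind forecast of 1.78 Å for C2-N9 at the transition state came out 0.03 Å too short, which counts as a hit. On the breaking bond, the forecast of 1.90 Å for C2-C3 came out 0.18 Å too long. On where the saddle point lies along the path, the blind forecast that the transition state would be late does not hold: the saddle point is central.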